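Notes to self on this one. Bonds to make and break, reading `c1coc(-c2cccc[n:3]2)c1.C[C:1](=[O:9])[O:7][OH:8]>>c1coc(-c2cccc[n+:3]2[O-:8])c1.C[C:1]([OH:9])=[O:7]`: N3-O8 and H8-O9 form, O8-H8 and O8-O7 break. That makes two new bonds and two lost ones.

The step drawn here, read from left to right, is an oxidation of a pyridine at nitrogen to its N-oxide by a peracid.

Reading the left side: N3 sits in a six-membered ring, and the carbon next to N3 carries a five-membered ring with one oxygen in it. In the other molecule, C1 bears a methyl group, a doubly bonded O9 and a singly bonded O7. O7 is joined to O8, and O8 holds H8. On the right side, O8 sits on N3 and the former H8 sits on O9. C1 keeps both its oxygens, but O7-C1 rises to a double bond and C1-O9 drops to a single bond. N3 carries a formal positive charge in the product, and O8 a formal negative one. The link between the two rings stays as drawn.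

The saddle point and the minima on both sides were optimised at B3LYP-D3(BJ)/def2-SVP. ωB97M-V/def2-TZVP and ωB97X-D/def2-TZVP are single points on those geometries. Open questions for me: how high is the saddle point above the separated molecules, what is the energy of the whole step, and how far do these numbers differ from level to level?

Ground rule for these notes: energies are given in electronic energy at B3LYP-D3(BJ)/def2-SVP in the gas phase, unless something else is named, and a barrier is counted from the separated molecules.

Start where the geometries were found: the calculation gives the saddle point a 10.1 kcal/mol barrier above the separated molecules, in electronic energy at B3LYP-D3(BJ)/def2-SVP in the gas phase. The whole step comes with a -26.3 kcal/mol reaction energy between the separate, relaxed molecules of the two sides, in electronic energy at B3LYP-D3(BJ)/def2-SVP in the gas phase.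

Now the single points, one after the other. The saddle point carries a 22.4 kcal/mol barrier above the separated molecules, in electronic energy at ωB97M-V/def2-TZVP//B3LYP-D3(BJ)/def2-SVP in the gas phase. For the whole step there is a -21.6 kcal/mol reaction energy between the separate, relaxed molecules of the two sides, in electronic energy at ωB97M-V/def2-TZVP//B3LYP-D3(BJ)/def2-SVP in the gas phase. Set against B3LYP-D3(BJ)/def2-SVP, ωB97M-V/def2-TZVP//B3LYP-D3(BJ)/def2-SVP raises the barrier, counted from the separated molecules, by 12.3 kcal/mol, both in electronic energy in the gas phase.

The remaining single point gives the saddle point a 22.0 kcal/mol barrier above the separated molecules, in electronic energy at ωB97X-D/def2-TZVP//B3LYP-D3(BJ)/def2-SVP in the gas phase. The whole step then has a -24.5 kcal/mol reaction energy between the separate, relaxed molecules of the two sides, in electronic energy at ωB97X-D/def2-TZVP//B3LYP-D3(BJ)/def2-SVP in the gas phase. Set against B3LYP-D3(BJ)/def2-SVP, ωB97X-D/def2-TZVP//B3LYP-D3(BJ)/def2-SVP raises the barrier, counted from the separated molecules, by 11.9 kcal/mol, both in electronic energy in the gas phase.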